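Bonds first, for `CC(C)(C)O[C@H:4]1[CH:3]=[CH:9][C:2]1=O>>CC(C)(C)O/[CH:4]=[CH:3]\[CH:9]=[C:2]=O`: C2-C4 breaks, and nothing new forms between atoms that were unbonded. The reactant is a four-membered ring with a carbonyl group and one ring double bond. The tert-butoxy group stands on C4, and the carbonyl carbon is C2. With C2-C4 gone the ring is open, and the chain runs C4, C3, C9, C2. C9-C3 drops to a single bond, C3-C4 rises to a double bond and C2-C9 rises to a double bond, so C2 carries two double bonds, one to oxygen and one to C9.

As drawn, from left to right, this step is an electrocyclic ring opening of a cyclobutenone to a vinylketene.

How high is the barrier for this one step? And how many numbers can go by that name once the kind of energy, the level and the medium are allowed to vary?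

Convention for these notes: read every energy as electronic energy at ωB97M-V/def2-TZVP on geometries from B3LYP-D3(BJ)/def2-SVP in the gas phase unless the sentence names something else, and every barrier as measured from the reactant at its lowest located minimum. On that footing the calculation gives a 37.3 kcal/mol barrier at ωB97M-V/def2-TZVP//B3LYP-D3(BJ)/def2-SVP in the gas phase, in electronic energy, above the reactant at its lowest located minimum.

What does the bare electronic energy leave out? Zero-point energy is the vibrational energy a molecule keeps even in its lowest vibrational state. With that term included, the step has a 35.3 kcal/mol barrier at ωB97M-V/def2-TZVP//B3LYP-D3(BJ)/def2-SVP in the gas phase, in electronic energy with zero-point energy, above the reactant at its lowest located minimum. Enthalpy is the next kind, with a 35.4 kcal/mol barrier at ωB97M-V/def2-TZVP//B3LYP-D3(BJ)/def2-SVP in the gas phase, in enthalpy, above the reactant at its lowest located minimum. For free energy in its plain form, the calculation arrives at a 34.7 kcal/mol barrier at ωB97M-V/def2-TZVP//B3LYP-D3(BJ)/def2-SVP in the gas phase, in free energy (harmonic, 1 atm), above the reactant at its lowest located minimum. Treating the low modes separately yields a 35.0 kcal/mol barrier at ωB97M-V/def2-TZVP//B3LYP-D3(BJ)/def2-SVP in the gas phase, in free energy (low modes after Grimme, 1 atm), above the reactant at its lowest located minimum. The standard state is the last switch of this sort. One version comes to a 34.7 kcal/mol barrier at ωB97M-V/def2-TZVP//B3LYP-D3(BJ)/def2-SVP in the gas phase, in free energy (harmonic, 1 M), above the reactant at its lowest located minimum. The other comes to a 35.0 kcal/mol barrier at ωB97M-V/def2-TZVP//B3LYP-D3(BJ)/def2-SVP in the gas phase, in free energy (low modes after Grimme, 1 M), above the reactant at its lowest located minimum.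

Next question: how far does the number move with the level, on unchanged geometries? One set of structures, the saddle point and the minima on both sides as optimised at B3LYP-D3(BJ)/def2-SVP, gives a barrier in electronic energy above the reactant at its lowest located minimum in the gas phase of 34.3 kcal/mol at B3LYP-D3(BJ)/def2-SVP, 34.3 kcal/mol at B3LYP-D3(BJ)/6-31G(d), 36.6 kcal/mol at M06-2X/6-311+G(d,p), 38.3 kcal/mol at ωB97X-D/6-311+G(d,p) and 37.3 kcal/mol at ωB97M-V/def2-TZVP. Now each alternative against the level of the geometries themselves. For the first, from B3LYP-D3(BJ)/def2-SVP to B3LYP-D3(BJ)/6-31G(d)//B3LYP-D3(BJ)/def2-SVP the barrier, counted from the reactant at its lowest located minimum, moves by 0.0 kcal/mol, which counts as about the same; both barriers are in electronic energy in the gas phase. For the second, from B3LYP-D3(BJ)/def2-SVP to M06-2X/6-311+G(d,p)//B3LYP-D3(BJ)/def2-SVP the barrier, counted from the reactant at its lowest located minimum, rises by 2.3 kcal/mol; both barriers are in electronic energy in the gas phase. For the third, from B3LYP-D3(BJ)/def2-SVP to ωB97X-D/6-311+G(d,p)//B3LYP-D3(BJ)/def2-SVP the barrier, counted from the reactant at its lowest located minimum, rises by 4.0 kcal/mol; both barriers are in electronic energy in the gas phase.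

Solvent comes last, with four continuum treatments. For the first solvent, going from the gas phase to a conductor-like polarizable continuum model of toluene at B3LYP-D3(BJ)/def2-SVP, in electronic energy, moves the barrier, counted from the reactant at its lowest located minimum, by 0.5 kcal/mol, which counts as about the same, and going from the gas phase to the SMD (solvation model based on density) continuum model of toluene at B3LYP-D3(BJ)/def2-SVP, in electronic energy, moves the barrier, counted from the reactant at its lowest located minimum, by 0.9 kcal/mol, which counts as about the same. For the second solvent, going from the gas phase to a conductor-like polarizable continuum model of acetonitrile at B3LYP-D3(BJ)/def2-SVP, in electronic energy, moves the barrier, counted from the reactant at its lowest located minimum, by 0.7 kcal/mol, which counts as about the same, and going from the gas phase to the SMD (solvation model based on density) continuum model of acetonitrile at B3LYP-D3(BJ)/def2-SVP, in electronic energy, raises the barrier, counted from the reactant at its lowest located minimum, by 1.1 kcal/mol.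

Where does the step lead? The step has a reaction energy of -8.9 kcal/mol at ωB97M-V/def2-TZVP//B3LYP-D3(BJ)/def2-SVP in the gas phase, in electronic energy, between the minima at the two ends of the path. It also has a reaction energy of -13.7 kcal/mol at B3LYP-D3(BJ)/def2-SVP in the gas phase, in electronic energy, between the minima at the two ends of the path.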